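Student: Here is the step: `COC([C:9](=[CH2:5])[C@@H]1[C@@H](OC(=O)C(CO)=C)C[C@]2([C@H](C(C(=O)OC2)=C)[C@H]1O)C=C)=O.C[CH:2]C>>C[CH:2]([CH2:5][C:9](C(OC)=O)[C@H]1[C@@H]([C@@H]2[C@@](C=C)(COC(C2=C)=O)C[C@@H]1OC(C(=C)CO)=O)O)C`. What has to happen to the bonds, and what is the barrier?

Tutor: Begin with the bonds as drawn. C5-C2 forms: C2 is the radical carbon of the isopropyl radical, and C5 is the methylene end of one alkene of the substrate. C9-C5, double on the left, becomes single on the right. No drawn bond breaks. In kind, the step is an addition of a carbon radical at the methylene end of an alkene that bears a carbonyl group.

Now look at the neighbours of the reacting atoms. C2 carries two methyl groups and one hydrogen. C5 carries two hydrogens. C9 bears the methyl ester group and is joined to a ring carbon, which sits between a carbon bearing a hydroxyl group and a carbon bearing an ester oxygen. In the product, the unpaired electron stands on C9. The substrate holds other alkenes as well, but the drawn step touches none of them.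

That leaves three questions. How far apart are C5 and C2 in the transition structure? How much has C9-C5 stretched there? And how high is the climb?

The optimised structures have C5-C2 measuring 2.35 Å at the saddle point and C5-C2 at 1.54 Å at the path's product end. The alkene bond has a C9-C5 separation of 1.33 Å at the reactant end, C9-C5 at 1.35 Å in the transition structure and C9-C5 at 1.49 Å at the path's end.

Turning to the energies, the scale is gas-phase free energy (low modes after Grimme, 1 atm and 298 K), from the complex of the two partners. Energies and coordinates were taken from the neural network potential OrbMol v2. The addition has a barrier of 3.7 kcal/mol. Across the step there is a reaction energy of -26.3 kcal/mol, between the minima at either end. The start is one located arrangement of the partners, in one conformer, which need not be the lowest. The potential approximates ωB97M-V/def2-TZVPD.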